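Start with the bonds you have to make and break, and look at the step as drawn: `F/[C:5]([CH:9]=[CH2:1])=[CH:8]\CCC/[CH:2]=[CH:7]/F>>F[C:5]1=[CH:9][CH2:1][C@@H:7](F)[C@@H:2]2CCC[C@@H:8]12`. C1-C7 forms and C8-C2 forms. Nothing breaks outright: C1-C9, C5-C8 and C7-C2 each drop to a single bond, and C9-C5 rises to a double bond. The fluorine atoms stay on C5 and C7. The product carries a six-membered ring of C1, C9, C5, C8, C2 and C7, fused to a five-membered ring that holds the three methylene groups of the tether.

The step drawn here, read from left to right, is an intramolecular Diels-Alder reaction.

The saddle point and the minima on both sides were optimised at B3LYP-D3(BJ)/def2-SVP, and the ring fusion at that saddle point is trans. Every further level you meet today is a single point on those geometries. So what is open? How high is the barrier, what is the reaction energy, and how far do these numbers differ from level to level?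

Here the level is B3LYP-D3(BJ)/def2-SVP in the gas phase, energies are told in electronic energy and a barrier is measured from the reactant at its lowest located minimum, save where something else is named. Your starting figure from the calculation is a barrier that comes to 28.1 kcal/mol above the reactant at its lowest located minimum, in electronic energy at B3LYP-D3(BJ)/def2-SVP in the gas phase. For the whole step, you have a reaction energy of -34.1 kcal/mol between the reactant and the product, each at its lowest located minimum, in electronic energy at B3LYP-D3(BJ)/def2-SVP in the gas phase.

Now take B3LYP/6-31G(d). What do you find for the barrier? You find a barrier that comes to 34.5 kcal/mol above the reactant at its lowest located minimum, in electronic energy at B3LYP/6-31G(d)//B3LYP-D3(BJ)/def2-SVP in the gas phase. The whole step comes out with a reaction energy of -29.7 kcal/mol between the reactant and the product, each at its lowest located minimum, in electronic energy at B3LYP/6-31G(d)//B3LYP-D3(BJ)/def2-SVP in the gas phase. And the shift? Going from B3LYP-D3(BJ)/def2-SVP to B3LYP/6-31G(d)//B3LYP-D3(BJ)/def2-SVP, in electronic energy in the gas phase, raises the barrier, counted from the reactant at its lowest located minimum, by 6.4 kcal/mol.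

The next level is M06-2X/6-311+G(d,p). Here the calculation arrives at a barrier that comes to 31.2 kcal/mol above the reactant at its lowest located minimum, in electronic energy at M06-2X/6-311+G(d,p)//B3LYP-D3(BJ)/def2-SVP in the gas phase. The step as a whole has a reaction energy of -36.5 kcal/mol between the reactant and the product, each at its lowest located minimum, in electronic energy at M06-2X/6-311+G(d,p)//B3LYP-D3(BJ)/def2-SVP in the gas phase. For the shift, going from B3LYP-D3(BJ)/def2-SVP to M06-2X/6-311+G(d,p)//B3LYP-D3(BJ)/def2-SVP, in electronic energy in the gas phase, raises the barrier, counted from the reactant at its lowest located minimum, by 3.1 kcal/mol.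

Now come two basis sets with one functional: ωB97X-D/6-311+G(d,p) and ωB97X-D/def2-TZVP. Take the Pople basis set to begin with. You read off a barrier that comes to 33.0 kcal/mol above the reactant at its lowest located minimum, in electronic energy at ωB97X-D/6-311+G(d,p)//B3LYP-D3(BJ)/def2-SVP in the gas phase, and beside it stands a reaction energy of -38.4 kcal/mol between the reactant and the product, each at its lowest located minimum, in electronic energy at ωB97X-D/6-311+G(d,p)//B3LYP-D3(BJ)/def2-SVP in the gas phase. As the shift, going from B3LYP-D3(BJ)/def2-SVP to ωB97X-D/6-311+G(d,p)//B3LYP-D3(BJ)/def2-SVP, in electronic energy in the gas phase, raises the barrier, counted from the reactant at its lowest located minimum, by 4.9 kcal/mol.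

Then the second basis set. Its result is a barrier that comes to 34.1 kcal/mol above the reactant at its lowest located minimum, in electronic energy at ωB97X-D/def2-TZVP//B3LYP-D3(BJ)/def2-SVP in the gas phase, together with a reaction energy of -37.0 kcal/mol between the reactant and the product, each at its lowest located minimum, in electronic energy at ωB97X-D/def2-TZVP//B3LYP-D3(BJ)/def2-SVP in the gas phase. Once again, the shift: going from B3LYP-D3(BJ)/def2-SVP to ωB97X-D/def2-TZVP//B3LYP-D3(BJ)/def2-SVP, in electronic energy in the gas phase, raises the barrier, counted from the reactant at its lowest located minimum, by 6.0 kcal/mol.

One level remains, ωB97M-V/def2-TZVP. What does it say? The saddle point stands at a barrier that comes to 32.5 kcal/mol above the reactant at its lowest located minimum, in electronic energy at ωB97M-V/def2-TZVP//B3LYP-D3(BJ)/def2-SVP in the gas phase. The step overall shows a reaction energy of -38.1 kcal/mol between the reactant and the product, each at its lowest located minimum, in electronic energy at ωB97M-V/def2-TZVP//B3LYP-D3(BJ)/def2-SVP in the gas phase. Finally, going from B3LYP-D3(BJ)/def2-SVP to ωB97M-V/def2-TZVP//B3LYP-D3(BJ)/def2-SVP, in electronic energy in the gas phase, raises the barrier, counted from the reactant at its lowest located minimum, by 4.4 kcal/mol.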